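`O=[C:7]=[CH:9]F.FC(F)C[CH:2]=[O:3]`

The question is what exchanging the group on C9, fluoro for methyl, does to the barrier and the transition state of this ring-forming addition.

Both reactions use the same aldehyde, `[O:3]=[CH:2]CC(F)F`, and join it to a partner in which C7 is doubly bonded both to C9 and to an oxygen. The aldehyde carbon C2 carries the same chain in both, a methylene joined to a difluoromethyl end. In each reaction two bonds form, C9-C2 and C7-O3, while C9-C7 drops to a single bond and C2-O3 drops to a single bond. Each product holds a four-membered ring with one oxygen in it. The fluoro member runs `O=[C:7]=[CH:9]F.FC(F)C[CH:2]=[O:3]>>O=[C:7]1[C@@H:9](F)[C@@H:2](CC(F)F)[O:3]1`, and the methyl member runs `C[CH:9]=[C:7]=O.FC(F)C[CH:2]=[O:3]>>C[C@@H:9]1[C:7](=O)[O:3][C@@H:2]1CC(F)F`.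

One thing differs: C9 bears fluoro in `O=[C:7]=[CH:9]F` and methyl in `C[CH:9]=[C:7]=O`. The changed group sits directly on C9, an atom that gains a bond in this step, and C7, the neighbour of C9, gains the other new bond. How high is the barrier in each member? How long is the new bond at C9 at the transition state, and how evenly do the two new bonds form? Where does each reaction end?

For the energies that now enter, the level is ωB97M-V/def2-TZVP//B3LYP-D3(BJ)/def2-SVP in the gas phase and the energies are given in electronic energy, unless something else is named; a barrier is counted from the separated molecules. In the calculation, from the fluoro member to the methyl member the barrier in electronic energy above the separated molecules at ωB97M-V/def2-TZVP//B3LYP-D3(BJ)/def2-SVP in the gas phase goes up by 11.1 kcal/mol, from 11.9 kcal/mol to 23.0 kcal/mol.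

Now the transition states, one bond at a time. The group stands on C9, and the next bond to ask about is C9-C2, the new bond at that atom. C9-C2 at the transition state of the fluoro member, 2.34 Å, is longer than that bond at the transition state of the methyl member, 2.25 Å. Then comes C7-O3, the new bond at the neighbouring carbon, along with the progress of both new bonds. Here bond orders are Wiberg bond orders in the IAO basis, at B3LYP-D3(BJ)/def2-SVP. The two members are about the same in the C7-O3 distance and the mean share of their change in bond order that the two forming bonds have made, all at the transition state. On the position along the path, the transition state is early in both members.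

How evenly do C7-O3 and C9-C2 change within each member? The synchronicity at the transition state of the methyl member, 0.96, is larger than that at the transition state of the fluoro member, 0.86, and at the transition state of the methyl member, C7-O3 and C9-C2 are about equally far along.

Where does each reaction end, once the ring has closed? The reaction energy in electronic energy between the separate, relaxed molecules of the two sides at ωB97M-V/def2-TZVP//B3LYP-D3(BJ)/def2-SVP in the gas phase for the fluoro member, -45.7 kcal/mol, is lower than that for the methyl member, -35.6 kcal/mol.

And the C9-C2 distance at the transition state, beside the barrier?

In this pair the lower barrier in electronic energy above the separated molecules at ωB97M-V/def2-TZVP//B3LYP-D3(BJ)/def2-SVP in the gas phase goes with the longer C9-C2 distance at the transition state.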